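`C/[N:4]=[C:7](\C(F)(F)F)[O:2][c:3]1ccc(-c2ccco2)cc1`

C3-N4 has to be made and C3-O2 has to be broken in `C/[N:4]=[C:7](\C(F)(F)F)[O:2][c:3]1ccc(-c2ccco2)cc1>>C[N:4]([C:7](C(F)(F)F)=[O:2])[c:3]1ccc(-c2ccco2)cc1`. The step drawn here, read from left to right, is a Chapman rearrangement. On the left stands an aryl imidate. Its carbon C7 carries a trifluoromethyl group, a double bond to N4 and a single bond to O2. N4 bears a methyl group as its one other substituent. O2 links C7 to C3, a carbon of a six-membered benzene ring, and the two ring carbons next to C3 each carry hydrogen. Opposite C3, in the para position, that ring bears a furan ring, a five-membered ring joined through the carbon next to its oxygen. On the right stands an amide, an isomer of the left-hand molecule. O2 and N4 are both bonded to C7, so C3 passes between two neighbours of one carbon, leaving O2 for N4. With that change O2-C7 rises to a double bond, and C7-N4 drops to a single bond. O2 is now a carbonyl oxygen with C7 as its only partner. N4 in the product has three carbons on it: the methyl carbon, C7 and the ring carbon C3. It carries no hydrogen. C7 in the product has O2, N4 and the trifluoromethyl group around it. Each reaction energy is taken between the reactant and the product, each at its lowest located minimum; one set of geometries, optimised at B3LYP-D3(BJ)/def2-SVP, serves both levels; the energies are electronic, in the gas phase. For this step the calculation gives a reaction energy of -21.8 kcal/mol at B3LYP-D3(BJ)/def2-SVP and of -21.2 kcal/mol at B3LYP-D3(BJ)/def2-TZVP: a shift of +0.6 kcal/mol. Among the 151 steps counted for this class, shifts run from +0.2 kcal/mol to +1.6 kcal/mol in eight cases of ten, with a median of +1.0 kcal/mol; among those counted, this step lies inside that span. Given a further step of the class, the reaction energy at B3LYP-D3(BJ)/def2-TZVP is estimated as the one at B3LYP-D3(BJ)/def2-SVP plus 1.0 kcal/mol, allowing 0.8 kcal/mol, as far as that span reaches from the median; that margin is on the change of level alone. On this step: -21.8 kcal/mol plus 1.0 kcal/mol gives -20.8 kcal/mol; at B3LYP-D3(BJ)/def2-TZVP the calculation gives -21.2 kcal/mol, 0.4 kcal/mol away, inside the margin.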